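`C[CH2:4][OH:9].Clc1cccc([N:1]=[CH2:6])c1`

Bonds to make and break, by atom label: H4-C6, H9-N1, H4-C4 and O9-H9, all in `C[CH2:4][OH:9].Clc1cccc([N:1]=[CH2:6])c1>>C[CH:4]=[O:9].Clc1cccc([NH:1][CH3:6])c1`. The step drawn here, read from left to right, is an uncatalysed transfer of two hydrogens from an alcohol to an imine. The alcohol is ethanol, `C[CH2:4][OH:9]`, whose C4 bears a methyl group, a second hydrogen besides H4, and O9, with H9 on O9. The imine, `[CH2:6]=[N:1]c1cccc(Cl)c1`, has a methylene end, C6, double-bonded to N1, and N1 bears no hydrogen; its other bond runs to a six-membered aromatic ring with chlorine meta to N1. H4 leaves C4 and passes to C6, where a new bond forms. H9 leaves O9 and passes to N1, where a new bond forms. The two hydrogens come off neighbouring atoms of ethanol and land on neighbouring atoms of the imine. C4-O9 rises to a double bond, giving acetaldehyde, `CC=O`. C6-N1 drops to a single bond, giving the secondary amine `[CH3:6][NH:1]c1cccc(Cl)c1`, in which C6 is a methyl group on N1. No structure was relaxed in a solvent model: each such model acts on the gas-phase geometries as they are; the zero of every barrier is the separated molecules; all barriers rest on electronic energies from B3LYP-D3(BJ)/def2-SVP. This step has a barrier of 15.7 kcal/mol in the gas phase and one of 17.6 kcal/mol in a conductor-like polarizable continuum model of acetonitrile, a shift of +1.9 kcal/mol with the change of medium. In the class as counted, 167 steps, the barrier shifts by a median of +1.3 kcal/mol, in eight of ten steps by +0.6 kcal/mol to +1.9 kcal/mol; this step is one of the counted; it lies at the upper edge of that span. Turning to a further step of this class, add 1.3 kcal/mol to its barrier in the gas phase to estimate the one in the conductor-like model of acetonitrile, in most cases within 0.7 kcal/mol, the span's greatest distance from the median; the margin tells how well the one medium's barrier can stand in for the other's, nothing on the continuum model's accuracy; with 0.7 kcal/mol of margin on 1.3 kcal/mol, eight cases of ten share the sign of the shift, while its size runs from +0.6 kcal/mol to +1.9 kcal/mol. Worked through for this step, 15.7 kcal/mol plus 1.3 kcal/mol equals 17.0 kcal/mol; computed in the conductor-like model of acetonitrile, the barrier is 17.6 kcal/mol, and that leaves 0.6 kcal/mol, inside the margin; with nothing added the gap would be 1.9 kcal/mol.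

How often such an estimate holds was counted on some computed cases of the class; for further cases it may hold less often.

On the same geometries the more reliable ωB97M-V/def2-TZVP gives this step a gas-phase barrier of 27.0 kcal/mol.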